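One ring position separates the two enamines. The cyclohexanone proline enamine `O=C(O)[C@H]1CCCN1C1=CCCCC1` has a methylene group at the place where the pyranone proline enamine `O=C(O)[C@H]1CCCN1C1=CCOCC1` has an oxygen atom; the rest of the two molecules is drawn alike, the proline ring and its carboxylic acid included. Both enamine rings are six-membered. The partner in both reactions is the aldehyde `O=Cc1ccc(-c2cccc(Cl)c2)o1`. The pyranone member is drawn with labels as `Clc1cccc(-c2ccc([CH:6]=[O:11])o2)c1.O=[C:2]([C@H]1CCC[N:3]1[C:7]1=[CH:10]COCC1)[OH:8]>>O=[C:2]([C@H]1CCC/[N+:3]1=[C:7]1/CCOC[C@@H:10]1[C@@H:6](c1ccc(-c2cccc(Cl)c2)o1)[OH:11])[O-:8]`, and the cyclohexanone member carries the same labels on the same atoms. In the enamine, C7 bears N3 and is double-bonded to C10, and H8 is the acid proton on O8. In the aldehyde, C6 is the carbonyl carbon and O11 its oxygen. Between the two sides C6-C10 forms, O11-H8 forms and H8-O8 breaks, while N3-C7 rises to a double bond and C7-C10 and C6-O11 drop to single bonds. The replaced position is none of these named atoms: going round the ring from C10, a methylene group comes next, and the replaced position is joined to that methylene. What does this one replacement do to the barrier? What does it do at the transition state, to the new carbon-carbon bond and to the proton between the two oxygens? And what does it do to the energy of the whole step? The calculation used OrbMol v2, a neural network potential.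

Energies now enter: all is gas phase and electronic energy, with the separated molecules as the zero, save where noted. In the calculation, from the cyclohexanone proline enamine member to the pyranone proline enamine member the barrier goes down by 6.5 kcal/mol, from 4.8 kcal/mol to -1.7 kcal/mol. Each barrier comes from one starting conformer only. A class correction from DFT has the saddle point lowered by three tenths of a kcal/mol.

Each member has its own transition state to inspect. C10 bears the methylene group next to the replaced position, and C6-C10 is the new bond at C10. How long is that bond at each saddle point? For this bond, C6-C10 at the transition state of the cyclohexanone proline enamine member, 1.96 Å, and that bond at the transition state of the pyranone proline enamine member, 1.95 Å, are about the same. The proton is the next question: where does H8 stand between O8, its oxygen in the reactant, and O11, its oxygen in the product? Across the two members, O11-H8 at the transition state of the cyclohexanone proline enamine member, 1.35 Å, is shorter than that bond at the transition state of the pyranone proline enamine member, 1.42 Å. Within each member the two distances to H8 can be set side by side: H8-O8 at the transition state of the cyclohexanone proline enamine member, 1.09 Å, is shorter than O11-H8, 1.35 Å, and H8-O8 at the transition state of the pyranone proline enamine member, 1.06 Å, is shorter than O11-H8, 1.42 Å. The energy of the whole step is the remaining comparison, and here the reaction energy between the separate, relaxed molecules of the two sides for the pyranone proline enamine member, -13.4 kcal/mol, is lower than that for the cyclohexanone proline enamine member, -8.6 kcal/mol. Does the O11-H8 distance at the transition state go along with the barrier in these two members? In this pair the lower barrier goes with the longer O11-H8 distance at the transition state. The potential learned from ωB97M-V/def2-TZVPD.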